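`CC(=O)OC[C:3](=[O:2])[CH:10]=[C:4]=[O:6].[CH:7]#[CH:9]>>CC(=O)OC[c:3]1[o:2][cH:7][cH:9][c:4](=[O:6])[cH:10]1`

`FC(F)(F)[C:3]([CH:10]=[C:4]=[O:6])=[O:2].[CH:7]#[CH:9]>>FC(F)(F)[c:3]1[cH:10][c:4](=[O:6])[cH:9][cH:7][o:2]1`

The two reactions drawn here belong to one class: read from left to right, each is a [4+2] cycloaddition of an alpha-oxoketene with an alkyne to a 4H-pyran-4-one.

The single change between the two structures lies on C3: the acetoxymethyl member has an acetoxymethyl group there, the trifluoromethyl member a trifluoromethyl group. The rest of the two drawings is the same, atom for atom. In both members O2 is double-bonded to C3, C3 is joined to C10, and C10 is double-bonded to C4, which carries O6 as the ketene oxygen. The partner is the alkyne, with C7 and C9 joined by a triple bond. Two bonds form, O2-C7 and C4-C9, and the drawing marks no bond as broken. O2-C3 drops to a single bond, C3-C10 rises to a double bond, C10-C4 drops to a single bond, and C7-C9 drops to a double bond. The changed group is bonded to C3, which acquires no new neighbour; C3 stands next to O2, an atom that gains a bond to C7, and next to C10. The acetoxymethyl group reaches C3 through its methylene carbon, which bears the ester oxygen; the trifluoromethyl group reaches C3 through a carbon bearing three fluorines. Each product is a six-membered ring of one oxygen and five carbons, with a carbonyl oxygen outside the ring and the changed group on a ring carbon beside the ring oxygen.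

Every barrier below is an electronic energy in the gas phase; one set of geometries, from B3LYP-D3(BJ)/def2-SVP, serves both levels; no lower barrier is named where the two lie within 1.0 kcal/mol; the zero of both barriers is the separated molecules.

The barriers at B3LYP/def2-SVP are 20.0 kcal/mol for the acetoxymethyl member and 17.6 kcal/mol for the trifluoromethyl member; the gap is 2.4 kcal/mol, and the lower barrier is the trifluoromethyl member's.

At B3LYP-D3(BJ)/def2-SVP the calculation gives 15.9 kcal/mol for the acetoxymethyl member and 13.1 kcal/mol for the trifluoromethyl member; the trifluoromethyl member's is the lower by 2.8 kcal/mol.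

From B3LYP/def2-SVP to B3LYP-D3(BJ)/def2-SVP the acetoxymethyl member's barrier moves by -4.1 kcal/mol and the trifluoromethyl member's by -4.5 kcal/mol; the gap between the two, counted as the trifluoromethyl member's barrier less the acetoxymethyl member's, changes from -2.4 kcal/mol to -2.8 kcal/mol, by 0.4 kcal/mol.

Over 299 counted pairs, made of 216 reactions of this class, the median size of a barrier's move is 5.7 kcal/mol, that of a gap's move 0.3 kcal/mol; 0.6 kcal/mol or less holds for eight of ten gaps; among the 177 pairs with a called gap at B3LYP/def2-SVP the order is the same at B3LYP-D3(BJ)/def2-SVP for 172, the other way round for none and too close to call for 5; the count holds this pair too.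

Turning to a further pair of the class, the estimate of the gap at B3LYP-D3(BJ)/def2-SVP is the gap at B3LYP/def2-SVP, to within 0.6 kcal/mol in eight cases of ten; the barriers themselves move at least twice as far: 5.7 kcal/mol in the median against 0.3 kcal/mol; these numbers leave aside how near either level comes to the truth.

With 0.4 kcal/mol, the move of this pair's gap lies within the 0.6 kcal/mol that eight of ten keep; the pair's order holds: the trifluoromethyl member has the lower barrier at B3LYP/def2-SVP and at B3LYP-D3(BJ)/def2-SVP.

How often such an estimate holds was counted on some computed cases of the class; for further cases it may hold less often.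

Outside that comparison, on the same geometries, the more reliable ωB97M-V/def2-TZVP gives barriers of 22.5 kcal/mol for the acetoxymethyl member and 21.0 kcal/mol for the trifluoromethyl member.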